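In `C[CH:7]=[N+:9]=[N-:6].C[C:4]#[C:5]C(F)(F)F>>C[C@@H:7]1[N:9]=[N:6][C:4](C)=[C:5]1C(F)(F)F` the bonds to make are C7-C5 and N6-C4. Those two closures tie C7, N9, N6, C4 and C5 into a five-membered ring as drawn. Along the way C7-N9 drops to a single bond, and C5-C4, a triple bond in the starting material, ends up as a double bond in the ring.

That is the trifluoromethyl member. Now swap one group and leave the rest of the job alone. The reagent `CC=[N+]=[N-]` stays, and `CC#CC(F)(F)F` gives way to `CC#CCC`, which gives the ethyl member, `C[CH:7]=[N+:9]=[N-:6].CC[C:5]#[C:4]C>>CC[C:5]1=[C:4](C)[N:6]=[N:9][C@H:7]1C`. The labels carry over: C5 holds the group that was changed, and C4 holds the methyl group in both reactions. The change therefore sits directly on an atom that gains a bond, and the neighbouring atom gains the other new bond.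

What does that swap do to the barrier? Does the bond landing on C5 answer differently from the bond landing on C4? Where does each reaction end up?

The setting, unless another is named: electronic energy, ωB97M-V/def2-TZVP//B3LYP-D3(BJ)/def2-SVP, the gas phase, with a barrier measured from the separated molecules. On the barrier, going from the ethyl member to the trifluoromethyl member lowers the barrier in electronic energy above the separated molecules at ωB97M-V/def2-TZVP//B3LYP-D3(BJ)/def2-SVP in the gas phase by 7.6 kcal/mol, from 17.3 kcal/mol to 9.7 kcal/mol.

Now the two transition states, side by side. In each member the reacting atoms form a ring of five atoms. Where on the path does each one stand? The bond orders are of Wiberg's kind, in the IAO basis, at B3LYP-D3(BJ)/def2-SVP. In the calculation, the transition state is early in both members.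

Start at the carbon holding the changed group: how far has C7-C5 come in each member? Then move to its neighbour: how far has N6-C4 come in each? And how evenly do the two new bonds form? The two members are about the same in the mean share of their change in bond order that the two forming bonds have made, the share of its change in bond order that C7-C5 has made, the share of its change in bond order that N6-C4 has made and the synchronicity, all at the transition state.

That leaves the end of the step. The trifluoromethyl member arrives at `C[C:4]1=[C:5](C(F)(F)F)[C@H:7](C)[N:9]=[N:6]1` and the ethyl member at `CC[C:5]1=[C:4](C)[N:6]=[N:9][C@H:7]1C`, each with C5-C4 as the double bond between ring carbons. How do the two reaction energies compare? The reaction energy in electronic energy between the separate, relaxed molecules of the two sides at ωB97M-V/def2-TZVP//B3LYP-D3(BJ)/def2-SVP in the gas phase for the trifluoromethyl member, -62.4 kcal/mol, is lower than that for the ethyl member, -58.2 kcal/mol.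

Last, the two barriers again: the barrier in electronic energy above the separated molecules at B3LYP-D3(BJ)/def2-SVP in the gas phase for the trifluoromethyl member, 6.1 kcal/mol, is lower than that for the ethyl member, 14.1 kcal/mol.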